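Six atoms make the ring in which the bonds change. Four of them come from the diene `N#C[c:1]1[cH:7][cH:9]o[cH:3]1`: C9, C7, C1 and C3. The other two come from the dienophile, and I see two double bonds there to choose from. With one set of labels it reads `O=C1C=CC(=O)[CH:11]=[C:2]1Br`, with C11 and C2 as the reacting pair. C2 carries the bromine. With the other set it reads `O=C1C=C(Br)C(=O)[CH:5]=[CH:8]1`, with C5 and C8 as the reacting pair. Neither of those two carries it.

I write one case of each. On the brominated double bond: `N#C[c:1]1[cH:7][cH:9]o[cH:3]1.O=C1C=CC(=O)[CH:11]=[C:2]1Br>>N#C[C:1]1=[CH:7][C@H:9]2O[C@@H:3]1[C@:2]1(Br)C(=O)C=CC(=O)[C@H:11]21`. On the other double bond: `N#C[c:1]1[cH:7][cH:9]o[cH:3]1.O=C1C=C(Br)C(=O)[CH:5]=[CH:8]1>>N#C[C:1]1=[CH:7][C@@H:9]2O[C@H:3]1[C@H:8]1C(=O)C=C(Br)C(=O)[C@@H:5]21`.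

The diene does the same on every path. C9 and C3 each take one new bond, C9-C7 and C1-C3 each drop to a single bond, and C7-C1 rises to a double bond, while the dienophile's reacting double bond, C11-C2 or C5-C8, drops to a single bond. The dienophile is where the fork lies. C9-C11 and C3-C2 form on path 7 and path 8. C9-C2 and C3-C11 form on path 5 and path 6. C9-C5 and C3-C8 form on path 3 and path 4. C9-C8 and C3-C5 form on path 1 and path 2. Each pair then splits by shape: the odd-numbered paths are endo, the even-numbered ones exo. That makes eight paths from one pair of molecules.

What is open? Which double bond, which orientation and which shape go with which barrier? How far have the new bonds come at each saddle point? I walk through all eight, and I fix my terms now.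

Bond orders are Wiberg bond orders in the IAO basis and charges are IAO charges, at B3LYP-D3(BJ)/def2-SVP. Here the level is ωB97M-V/def2-TZVP//B3LYP-D3(BJ)/def2-SVP in the gas phase, energies are told in electronic energy and a barrier is measured from the separated molecules, save where something else is named.

I start on the brominated double bond with path 8. The two forming bonds have made 47% of their change in bond order on average at the transition state of path 8. Path 8 has a barrier of 20.3 kcal/mol in electronic energy above the separated molecules at ωB97M-V/def2-TZVP//B3LYP-D3(BJ)/def2-SVP in the gas phase on path 8.

Now path 7, its endo partner. The two forming bonds have made 50% of their change in bond order on average at the transition state of path 7. Path 7 has a barrier of 18.5 kcal/mol in electronic energy above the separated molecules at ωB97M-V/def2-TZVP//B3LYP-D3(BJ)/def2-SVP in the gas phase on path 7.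

I flip the orientation and take path 6. The two forming bonds have made 48% of their change in bond order on average at the transition state of path 6. Path 6 has a barrier of 20.4 kcal/mol in electronic energy above the separated molecules at ωB97M-V/def2-TZVP//B3LYP-D3(BJ)/def2-SVP in the gas phase on path 6.

Its endo partner is path 5. The two forming bonds have made 48% of their change in bond order on average at the transition state of path 5. Path 5 has a barrier of 19.2 kcal/mol in electronic energy above the separated molecules at ωB97M-V/def2-TZVP//B3LYP-D3(BJ)/def2-SVP in the gas phase on path 5.

I move to the other double bond with path 4. The two forming bonds have made 47% of their change in bond order on average at the transition state of path 4. Path 4 has a barrier of 17.6 kcal/mol in electronic energy above the separated molecules at ωB97M-V/def2-TZVP//B3LYP-D3(BJ)/def2-SVP in the gas phase on path 4.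

Path 3 is the endo partner. The two forming bonds have made 49% of their change in bond order on average at the transition state of path 3. Path 3 has a barrier of 16.1 kcal/mol in electronic energy above the separated molecules at ωB97M-V/def2-TZVP//B3LYP-D3(BJ)/def2-SVP in the gas phase on path 3.

I flip once more, to path 2. The two forming bonds have made 48% of their change in bond order on average at the transition state of path 2. Path 2 has a barrier of 17.4 kcal/mol in electronic energy above the separated molecules at ωB97M-V/def2-TZVP//B3LYP-D3(BJ)/def2-SVP in the gas phase on path 2.

Path 1 remains. The two forming bonds have made 49% of their change in bond order on average at the transition state of path 1. Path 1 has a barrier of 16.5 kcal/mol in electronic energy above the separated molecules at ωB97M-V/def2-TZVP//B3LYP-D3(BJ)/def2-SVP in the gas phase on path 1.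

Now the verdict. The barrier in electronic energy above the separated molecules at ωB97M-V/def2-TZVP//B3LYP-D3(BJ)/def2-SVP in the gas phase of path 3 and that of path 1 lie 0.4 kcal/mol apart, which counts as about the same. Path 3 and path 1 lie too close to name a winner.

And the other end of the series? The highest barriers in electronic energy above the separated molecules at ωB97M-V/def2-TZVP//B3LYP-D3(BJ)/def2-SVP in the gas phase in the series are about the same: 20.4 kcal/mol on path 6 and 20.3 kcal/mol on path 8. All eight span a range of 4.3 kcal/mol between the lowest and the highest value of the barrier in electronic energy above the separated molecules at ωB97M-V/def2-TZVP//B3LYP-D3(BJ)/def2-SVP in the gas phase in the series.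

What does shape do on one set of bonds? Path 4 and path 3 make the same bonds, exo and endo. Going from path 4 to path 3 lowers the barrier in electronic energy above the separated molecules at ωB97M-V/def2-TZVP//B3LYP-D3(BJ)/def2-SVP in the gas phase by 1.5 kcal/mol, from 17.6 kcal/mol to 16.1 kcal/mol.

What does the choice of double bond do? I set path 3 beside path 8. The barrier in electronic energy above the separated molecules at ωB97M-V/def2-TZVP//B3LYP-D3(BJ)/def2-SVP in the gas phase on path 3, 16.1 kcal/mol, is lower than that on path 8, 20.3 kcal/mol.

Where on the path do the saddle points stand? The transition state is central in all eight paths.

How evenly do the two new bonds grow? In rising order of the synchronicity at the transition state: path 6, 0.59; path 5, 0.72; path 8, 0.81, and path 4, 0.82, and path 3, 0.85, about the same; path 1, 0.91, and path 2, 0.91, and path 7, 0.95, about the same.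

Which new bond has come further? I can answer for three paths. At the transition state of path 6, C3-C11 is further along than C9-C2. C3-C11 is further along than C9-C2 at the transition state of path 5. C3-C8 is further along than C9-C5 at the transition state of path 4.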